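`COc1ccc(/[CH:1]=[CH:4]/[CH2:6][O:7][CH:2]=[CH2:5])cc1`

A para-methoxyphenyl group sits on C1, one end of the double bond between C1 and C4. C4 is joined to C6, a methylene carbon, and C6 carries the ether oxygen O7. On its other side O7 bears a vinyl group, with C2 next to the oxygen and C5 as the terminal methylene end. The step as drawn: `COc1ccc(/[CH:1]=[CH:4]/[CH2:6][O:7][CH:2]=[CH2:5])cc1>>COc1ccc([C@@H:1]([CH2:5][CH:2]=[O:7])[CH:4]=[CH2:6])cc1`. As drawn, from left to right, this step is a Claisen-type [3,3]-sigmatropic rearrangement of an allyl vinyl or allyl aryl ether, sulfide or amine.

Reading the two sides against each other, C5-C1 is the new bond and O7-C6 breaks. C2-O7 rises to a double bond, giving the aldehyde group, and C5-C2 drops to a single bond. C4-C6 rises to a double bond, and C4-C1 drops to a single bond, which leaves the aryl group on a new stereocentre at C1.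

From these structures the forecaster reasoned that the step should run in one stage through a single cyclic transition state with no intermediate. The forecaster expected O7-C6 to break slightly ahead of the forming C5-C1, and it thought the aryl group on C1 would encourage that lead. The forecaster argued that the new carbonyl should be a strong driving force, and that the conjugation lost at C1 should partly offset this gain, so the transition state should be roughly central. For the height of the climb, the forecaster judged that the boat should add to the barrier of the parent ether and that the aryl group should take a little off.

Now the calculation. Unless the sentence names something else, read every energy as electronic energy at B3LYP-D3(BJ)/def2-SVP in the gas phase and every barrier as measured from the minimum at the reactant end of the path. By bond order is meant the Wiberg bond order in the IAO basis, by charge the IAO charge.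

Take C5-C1 and O7-C6: once 24% of the stretch of the path in which the bonds change lies behind, the electronic energy at B3LYP-D3(BJ)/def2-SVP in the gas phase has come to 26.7 kcal/mol above the minimum at the reactant end of the path; C5-C1 measures 2.64 Å (bond order 0.11), O7-C6 measures 1.84 Å (0.57).

Where does the transition state lie? The transition state comes at 42% of the stretch of the path in which the bonds change. There the reacting atoms form a ring of six atoms, in the boat form. On the placing of this saddle point, the blind forecast that the transition state would be central holds: early or late is judged here by the bond orders: on average the two forming and breaking bonds have come 47% of their way at the transition state (early under 40%, late over 60%), which makes it central; the place on the way, in per cent of the stretch, is a second measure.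

Do C5-C1 and O7-C6 change together or one after the other? The blind forecast that O7-C6 would change before C5-C1 along the path holds: along the path O7-C6 changes before C5-C1. O7-C6 reaches half of its change at 31% of the stretch of the path in which the bonds change, and C5-C1 reaches half of its change at 62% of that stretch. At the transition state, C5-C1 is less advanced than O7-C6.

The blind forecast that the path would run in one stage holds: the path runs in one stage.

How high is the climb? The calculation gives a barrier of 36.7 kcal/mol at ωB97M-V/def2-TZVP//B3LYP-D3(BJ)/def2-SVP in the gas phase, in electronic energy, above the minimum at the reactant end of the path. Beside it stands a barrier of 29.9 kcal/mol at B3LYP-D3(BJ)/def2-SVP in the gas phase, in electronic energy, above the minimum at the reactant end of the path. The blind forecast of 31.0 kcal/mol for the barrier in electronic energy above the minimum at the reactant end of the path at B3LYP-D3(BJ)/def2-SVP in the gas phase turned out 1.1 kcal/mol too high, which counts as a hit.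

Look again at C5-C1 and O7-C6: once 98% of the stretch of the path in which the bonds change lies behind, the electronic energy at B3LYP-D3(BJ)/def2-SVP in the gas phase has come to 7.1 kcal/mol above the minimum at the reactant end of the path; C5-C1 measures 1.74 Å (bond order 0.86), O7-C6 measures 2.56 Å (0.02).

The point at 98% of that stretch is not the path's end: its energy stands 16.5 kcal/mol above the minimum at the product end of the path. The step has a -9.4 kcal/mol reaction energy at B3LYP-D3(BJ)/def2-SVP in the gas phase, in electronic energy, between the minima at the two ends of the path.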